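`CC(C)[C:7](C(C)C)=[C:8]=O.C[C:6]#[CH:9]>>CC(C)[C:7]1(C(C)C)[C:8](=O)[CH:9]=[C:6]1C`

`CO[C:7](OC)=[C:8]=O.C[C:6]#[CH:9]>>CO[C:7]1(OC)[C:8](=O)[CH:9]=[C:6]1C`

The two reactions drawn here belong to one class: read from left to right, each is a [2+2] cycloaddition of a ketene with an alkyne to a cyclobutenone.

Single change: the isopropyl member has two isopropyl groups on C7, and the methoxy member has two methoxy groups there, each joined to C7 through its oxygen. The rest of the drawing is shared. C7 is a reacting atom, and the varied groups sit directly on it, on an atom that gains a bond. In both members the ketene has C7 double-bonded to C8, and C8 double-bonded to the oxygen. The partner in both is propyne, with the methyl group on C6 and the terminal hydrogen on C9. Two bonds form: C7-C6, joining the ketene's substituted carbon to the methyl-bearing alkyne carbon, and C8-C9, joining the carbonyl carbon to the hydrogen-bearing alkyne carbon. No bond is drawn as breaking. C7-C8 drops to a single bond, and the triple bond C9-C6 becomes a double bond. Each product holds a four-membered ring. Going round it: C7, C8, C9, C6. In the products C8 is the carbonyl carbon, C6 bears the methyl group, C9 bears the hydrogen, and C7 bears the two varied groups.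

The zero of both barriers is the separated molecules; no lower barrier is named where the two lie within 1.0 kcal/mol; the geometries come from B3LYP-D3(BJ)/def2-SVP for both kinds of energy, the harmonic frequencies from the same level; every barrier below is computed at B3LYP-D3(BJ)/def2-SVP in the gas phase; to get the zero-point-corrected energy, the harmonic vibrations' zero-point energy is added to the electronic energy.

In electronic energy the barrier is 21.4 kcal/mol for the isopropyl member and 6.7 kcal/mol for the methoxy member; the gap is 14.7 kcal/mol, and the lower barrier is the methoxy member's.

For the isopropyl member the barrier in the zero-point-corrected energy is 22.5 kcal/mol, for the methoxy member it is 7.3 kcal/mol; between the two lies a gap of 15.2 kcal/mol, the methoxy member being the lower.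

The isopropyl member's barrier moves by +1.1 kcal/mol from electronic energy to the zero-point-corrected energy, the methoxy member's by +0.6 kcal/mol: the gap (the methoxy member's barrier less the isopropyl member's) goes from -14.7 kcal/mol to -15.2 kcal/mol and so moves by 0.5 kcal/mol.

Taking the counted pairs of the class together, 60 pairs of 53 reactions, a gap moves by 0.2 kcal/mol in the median where a barrier moves by 0.4 kcal/mol (sizes alone), and by 0.4 kcal/mol or less in eight pairs of ten; counted over the 50 pairs whose gap is called in electronic energy: the same order in the zero-point-corrected energy in 47, the other order in none, too close to call in 3; this pair is one of those counted.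

When a further pair of the class is taken up, take the gap in electronic energy as the estimate of the gap in the zero-point-corrected energy, usually to within 0.4 kcal/mol; a barrier by itself moves by 0.4 kcal/mol in the median, at least twice as far as a gap (0.2 kcal/mol); these numbers are on the change of the kind of energy alone, not on how true the harmonic treatment is.

Worked on this pair: a move of 0.5 kcal/mol, beyond the allowance of 0.4 kcal/mol; the methoxy member has the lower barrier in electronic energy and in the zero-point-corrected energy alike: the order holds.

How often such an estimate holds was counted on some computed cases of the class; for further cases it may hold less often.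

Outside that comparison, on the same geometries, the more reliable ωB97M-V/def2-TZVP gives electronic barriers of 30.2 kcal/mol for the isopropyl member and 13.0 kcal/mol for the methoxy member.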